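`O[C@:1]1([CH3:5])C[C@H:6]1[OH:8]`

Six atoms make up the ring in which the bonds change: C1, C5, H5, H8, O8 and C6. In the reactant `O[C@:1]1([CH3:5])C[C@H:6]1[OH:8]` this ring is read off the drawing as follows. C1 is a carbon of a three-membered carbon ring and bears a hydroxyl group and the methyl carbon C5. H5 is one of the hydrogens on C5. C6 is the neighbouring ring carbon, and it bears the oxygen O8, whose hydrogen is H8. The whole change is `O[C@:1]1([CH3:5])C[C@H:6]1[OH:8]>>O[C:1](C[CH:6]=[O:8])=[CH2:5].[H][H]`. The products are `C=C(O)CC=O` and `[H][H]`.

The drawn structures fix what has to happen. C5-H5 breaks. O8-H8 breaks. C1-C6 breaks, and with it the three-membered ring opens. H5-H8 forms, which gives the hydrogen molecule. C5-C1 rises to a double bond, and C6-O8 rises to a double bond, so one end of the chain becomes an enol and the other an aldehyde.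

Several things are left open by the drawing. How high is the barrier? Where on the path does the transition state lie? Do the two bonds to hydrogen, one at carbon and one at oxygen, give way jointly or in sequence? How many stages does the path have?

Two conventions are needed to follow the path. For the bonds, charges are IAO charges and bond orders are Wiberg bond orders in the IAO basis. For the energies, unless something else is named, an energy here is an electronic energy at B3LYP-D3(BJ)/def2-SVP in the gas phase, and a barrier is counted from the minimum at the reactant end of the path.

The walk starts near the reactant end, where the things to look at are the distance between the two hydrogens and the state of the ring bond. In the calculation, 24% into the stretch of the path in which the bonds change, the electronic energy at B3LYP-D3(BJ)/def2-SVP in the gas phase stands at 32.3 kcal/mol above the minimum at the reactant end of the path; H5-H8 is 1.53 Å long (bond order 0.03), C5-H5 is 1.11 Å long (0.90), C1-C6 is 1.95 Å long (0.69), O8-H8 is 1.00 Å long (0.81).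

Next comes the top of the profile. As to its place, the transition state comes at 54% of the stretch of the path in which the bonds change. Its geometry is that of the six-atom ring closed through the two hydrogens: 54% into the stretch of the path in which the bonds change, the electronic energy at B3LYP-D3(BJ)/def2-SVP in the gas phase stands at 55.8 kcal/mol above the minimum at the reactant end of the path; H5-H8 is 0.99 Å long (bond order 0.43), C5-H5 is 1.47 Å long (0.44), C1-C6 is 2.06 Å long (0.36), O8-H8 is 1.30 Å long (0.41). By the computed bond changes, judged by how far the bond changes have come, the transition state is central. The path's own profile shows a barrier in electronic energy above the minimum at the reactant end of the path at B3LYP-D3(BJ)/def2-SVP in the gas phase that comes to 55.8 kcal/mol. A single-point energy on the same geometries yields a barrier in electronic energy above the minimum at the reactant end of the path at ωB97M-V/def2-TZVP//B3LYP-D3(BJ)/def2-SVP in the gas phase that comes to 66.1 kcal/mol.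

The question about the two bonds to hydrogen has a direct answer: along the path C5-H5 and O8-H8 change together. At the saddle point itself, C5-H5 and O8-H8 are about equally far along at the transition state. On the number of stages, the path has a single stage.

What remains is the product end, where the points of interest are the length of the new hydrogen molecule and its distances from the carbon and the oxygen it has left. There, 98% into the stretch of the path in which the bonds change, the electronic energy at B3LYP-D3(BJ)/def2-SVP in the gas phase stands at 32.8 kcal/mol above the minimum at the reactant end of the path; H5-H8 is 0.77 Å long (bond order 0.93), C5-H5 is 2.08 Å long (0.04), C1-C6 is 2.17 Å long (0.08), O8-H8 is 1.89 Å long (0.04).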